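I start with the groups on the reacting atoms in `CO[c:1]1o[cH:4][cH:8][cH:5]1.Clc1ccccc1[CH:9]=[O:6]>>CO[C@@:1]12O[C@@H:4]([CH:8]=[CH:5]1)[O:6][C@H:9]2c1ccccc1Cl`. C1 carries the methoxy group and the ring oxygen. C4 is the other carbon on that ring oxygen, and it carries a hydrogen. C9 is the aldehyde carbon, with O6 as its oxygen. C9 also carries the aryl ring, whose chlorine sits on the carbon next to the point of attachment. Two bonds must form: C1-C9 and C4-O6. C5-C8 rises to a double bond. C1-C5, C8-C4 and C9-O6 each drop to a single bond.

The step drawn here, read from left to right, is a hetero-Diels-Alder reaction of a diene with a heterodienophile.

At the transition state the reacting atoms form a ring of six atoms, and the shape is endo.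

The forecaster reasoned that the methoxy group would make the ring a better donor. It reasoned that the chlorine would make the carbonyl a somewhat better acceptor. The forecaster argued that C4 should be the stronger donor end, and that C9 should be the best acceptor atom. It thought that joining C9 to C1 would be the poorer match. The forecaster expected a toll from the strong carbonyl pi bond and from the ring's loss of aromaticity on reacting as a diene. The forecaster judged that these costs would raise the barrier. For the overall energy, two new sigma bonds should replace two pi bonds. The forecaster expected the ring's loss, the bicyclic skeleton and the lost conjugation of the aldehyde to eat into that gain. It guessed that the product would end below the separated molecules.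

Now I need numbers, and I fix the convention: unless the sentence names something else, read every energy as electronic energy at ωB97M-V/def2-TZVP on geometries from B3LYP-D3(BJ)/def2-SVP in the gas phase and every barrier as measured from the separated molecules.

I begin with the bare electronic energy, where the calculation gives a barrier of 23.2 kcal/mol at ωB97M-V/def2-TZVP//B3LYP-D3(BJ)/def2-SVP in the gas phase, in electronic energy, above the separated molecules.

The blind forecast of 30.0 kcal/mol for the barrier in electronic energy above the separated molecules at ωB97M-V/def2-TZVP//B3LYP-D3(BJ)/def2-SVP in the gas phase turned out 6.8 kcal/mol too high.

The next rung is a barrier of 24.2 kcal/mol at ωB97M-V/def2-TZVP//B3LYP-D3(BJ)/def2-SVP in the gas phase, in electronic energy with zero-point energy, above the separated molecules.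

Then comes a barrier of 23.6 kcal/mol at ωB97M-V/def2-TZVP//B3LYP-D3(BJ)/def2-SVP in the gas phase, in enthalpy, above the separated molecules.

Now free energy, and I commit to a barrier of 37.9 kcal/mol at ωB97M-V/def2-TZVP//B3LYP-D3(BJ)/def2-SVP in the gas phase, in free energy (harmonic, 1 atm), above the separated molecules.

Treating the low modes gives a barrier of 38.7 kcal/mol at ωB97M-V/def2-TZVP//B3LYP-D3(BJ)/def2-SVP in the gas phase, in free energy (low modes after Grimme, 1 atm), above the separated molecules.

The standard state of a free energy says at what concentration every species is taken to stand.

On the molar scale I write down a barrier of 36.0 kcal/mol at ωB97M-V/def2-TZVP//B3LYP-D3(BJ)/def2-SVP in the gas phase, in free energy (harmonic, 1 M), above the separated molecules.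

With the low modes treated on that scale, I reach a barrier of 36.8 kcal/mol at ωB97M-V/def2-TZVP//B3LYP-D3(BJ)/def2-SVP in the gas phase, in free energy (low modes after Grimme, 1 M), above the separated molecules.

Next, the zero. Taking the complex as my start, I find a barrier of 28.8 kcal/mol at ωB97M-V/def2-TZVP//B3LYP-D3(BJ)/def2-SVP in the gas phase, in electronic energy, above the complex of the two partners.

The same start in free energy yields a barrier of 31.3 kcal/mol at ωB97M-V/def2-TZVP//B3LYP-D3(BJ)/def2-SVP in the gas phase, in free energy (low modes after Grimme, 1 M), above the complex of the two partners.

I still want the distance between the two zeros.

Counted from the complex of the two partners the barrier in electronic energy at B3LYP-D3(BJ)/def2-SVP in the gas phase is 8.5 kcal/mol higher than counted from the separated molecules.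

The depth of the complex is no sharp number here: in a double-zeta basis close partners borrow each other's basis functions, and that lowers both the complex and the transition state by a few kcal/mol against the separated molecules.

Now, where does the step lead?

I find a 6.0 kcal/mol reaction energy at ωB97M-V/def2-TZVP//B3LYP-D3(BJ)/def2-SVP in the gas phase, in electronic energy, between the minima at the two ends of the path.

I also note a 14.0 kcal/mol reaction energy at B3LYP-D3(BJ)/def2-SVP in the gas phase, in electronic energy, between the minima at the two ends of the path.

The two sides show a -0.2 kcal/mol reaction energy at ωB97M-V/def2-TZVP//B3LYP-D3(BJ)/def2-SVP in the gas phase, in electronic energy, between the separate, relaxed molecules of the two sides.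

The blind forecast of -7.0 kcal/mol for the reaction energy in electronic energy between the separate, relaxed molecules of the two sides at ωB97M-V/def2-TZVP//B3LYP-D3(BJ)/def2-SVP in the gas phase turned out 6.8 kcal/mol too low.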